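I start with what is drawn. One partner is `C=C/[CH:9]=[N+:3](/C)[O-:6]`. C9 carries a vinyl group and one hydrogen. N3 carries a methyl group and the positive formal charge. O6 carries the negative formal charge and is bonded to N3 alone. The other partner is `C[C:5]#[CH:1]`. C5 bears a methyl group. C1 is the terminal carbon and bears only a hydrogen.

Now the product, `C=C[C@@H:9]1[N:3](C)[O:6][CH:1]=[C:5]1C`. It holds a ring of five atoms as drawn, made of carbon, nitrogen and oxygen. I read off the bonds. C9-C5 forms. O6-C1 forms. C9-N3 drops to a single bond. C5-C1 drops to a double bond. The formal charges on N3 and O6 are gone. The vinyl group on C9 stays outside the ring, untouched as drawn. The methyl carbon of the alkyne joins the carbon end of the three-atom unit, and the hydrogen-bearing carbon joins the oxygen.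

That leaves my questions. Do the two new bonds change as a pair, or one and then the other? Where on the path does the transition state lie? How high is the barrier?

I need conventions. On bond orders: the bond orders are of Wiberg's kind, in the IAO basis. On energies: barriers are counted from the complex of the two partners; unless something else is named they are given in electronic energy, in the gas phase, at B3LYP-D3(BJ)/def2-SVP.

I go to the reactant end and look at the two gaps that have to close, carbon to carbon and oxygen to carbon. In the calculation, at 2% of the stretch of the path in which the bonds change the electronic energy at B3LYP-D3(BJ)/def2-SVP in the gas phase is 7.2 kcal/mol above the complex of the two partners, with C9-C5 at 2.72 Å (bond order 0.05), O6-C1 at 2.40 Å (0.08).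

Next I want the top of the path. Its place comes out like this: the transition state lies at 42% of the stretch of the path in which the bonds change. At that saddle point the reacting atoms form a ring of five atoms. The height there is an 18.6 kcal/mol barrier in electronic energy above the complex of the two partners at B3LYP-D3(BJ)/def2-SVP in the gas phase. On the same geometry, the second level yields a 21.0 kcal/mol barrier in electronic energy above the complex of the two partners at ωB97M-V/def2-TZVP//B3LYP-D3(BJ)/def2-SVP in the gas phase.

How do the two new bonds compare at the top? I find that O6-C1 and C9-C5 are about equally far along at the transition state.

Now I move on past the top, toward the product end. I keep my eye on the same two distances and their bond orders, and on the energy beside them. The computed path shows that at 73% of the stretch of the path in which the bonds change the electronic energy at B3LYP-D3(BJ)/def2-SVP in the gas phase is 0.0 kcal/mol above the complex of the two partners, with C9-C5 at 1.87 Å (bond order 0.73), O6-C1 at 1.67 Å (0.80).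

One question is still open, the order of the two bonds over the whole stretch. I take each bond's midpoint of change. For the carbon-carbon bond, C9-C5 reaches half of its change at 54% of the stretch of the path in which the bonds change. For the oxygen-carbon bond, O6-C1 reaches half of its change at 53% of that stretch. How many stages does the path have? Here the path has a single stage. On the order itself, along the path O6-C1 and C9-C5 change together.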